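`C=CC[N+:5](=[CH2:6])[O-:3].O=C(C(F)(F)F)[CH:8]=[CH2:1]>>C=CC[N:5]1[CH2:6][C@@H:8](C(=O)C(F)(F)F)[CH2:1][O:3]1`

`COC(=O)C[N+:5](=[CH2:6])[O-:3].O=C(C(F)(F)F)[CH:8]=[CH2:1]>>COC(=O)C[N:5]1[CH2:6][C@H:8](C(=O)C(F)(F)F)[CH2:1][O:3]1`

The pair shown is made of two reactions of a single class: from left to right as drawn, a 1,3-dipolar cycloaddition of a nitrone to an alkene each time.

One group separates the two structures: the allyl member has an allyl group on N5, the (methoxycarbonyl)methyl member a (methoxycarbonyl)methyl group, and in each the group is joined to N5 through a methylene carbon. On the left-hand side of either reaction stand two separate molecules. One is the nitrone, in which N5 carries that group, a double bond to the methylene carbon C6 and the oxygen O3, with a formal positive charge on N5 and a formal negative charge on O3. The other, the same in both members, is an alkene with the double bond C8-C1 and a trifluoroacetyl group on C8. On the right-hand side stands one neutral molecule, built on a saturated five-membered ring with the sequence N5, C6, C8, C1, O3. Two bonds form: the right-hand side has C6-C8 and O3-C1, and the left-hand side has neither. No link between two atoms is gone from the drawing, but C6-N5 drops to a single bond, C8-C1 drops to a single bond, and the formal charges on N5 and O3 are gone. The changed group stands on N5 on both sides, on the right as the substituent of the ring nitrogen, outside the ring. It therefore sits on an atom of the changing bond C6-N5, and next to it lie C6 and O3, the two nitrone atoms that take new bonds. C8 and C1 lie further off, one atom beyond C6 and O3 respectively.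

The same structures, those optimised at B3LYP-D3(BJ)/def2-SVP, are used at both levels; a difference of 1.0 kcal/mol or less is too close to call; above that, the lower reaction energy is the more negative or less positive one; the reaction energies compared are electronic ones, for the gas phase; a reaction energy is, for both members, the difference between the separate, relaxed molecules of the two sides, left-hand side subtracted from right-hand side.

The allyl member's reaction energy at B3LYP-D3(BJ)/def2-SVP amounts to -30.3 kcal/mol, the (methoxycarbonyl)methyl member's to -32.9 kcal/mol: a difference of 2.6 kcal/mol, and the (methoxycarbonyl)methyl member lies lower.

For the reaction energy at ωB97M-V/def2-TZVP the calculation returns -33.6 kcal/mol for the allyl member and -35.2 kcal/mol for the (methoxycarbonyl)methyl member: the (methoxycarbonyl)methyl member is lower in reaction energy by 1.6 kcal/mol.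

On paper, the (methoxycarbonyl)methyl member's reaction forwards and the allyl member's backwards add up to an exchange, whose energy is the (methoxycarbonyl)methyl member's reaction energy less the allyl member's.

Putting ωB97M-V/def2-TZVP in place of B3LYP-D3(BJ)/def2-SVP shifts the allyl member's reaction energy by -3.3 kcal/mol and the (methoxycarbonyl)methyl member's by -2.3 kcal/mol: the difference goes from -2.6 kcal/mol to -1.6 kcal/mol, a change of 1.0 kcal/mol.

For 278 pairs from 342 reactions of the class, 0.8 kcal/mol is the median size of a difference's change, 3.6 kcal/mol that of a reaction energy's shift; in eight pairs out of ten the change is 1.7 kcal/mol or less; of 191 pairs with a lower member at B3LYP-D3(BJ)/def2-SVP, that member is still the lower at ωB97M-V/def2-TZVP in 161, the other one in 1, and the call is too close in 29; this pair was itself counted.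

Given a further pair from this class, carry the difference at B3LYP-D3(BJ)/def2-SVP over unchanged; eight times out of ten the difference at ωB97M-V/def2-TZVP lies within 1.7 kcal/mol of that; the lower member stays the lower in 161 of 191 pairs that can be ranked; single reaction energies are shifted at least twice as much, 3.6 kcal/mol against 0.8 kcal/mol in the median; agreement between the two settings is counted; the accuracy of either level is a separate matter.

This pair's own difference changes by 1.0 kcal/mol between the two settings, within the rule's 1.7 kcal/mol; the ranking is the same both times: the (methoxycarbonyl)methyl member lies lower at B3LYP-D3(BJ)/def2-SVP and at ωB97M-V/def2-TZVP.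

How often such an estimate holds was counted on some computed cases of the class; for further cases it may hold less often.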